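The bonds to follow stand in this step: `CSc1nc(N)c(C)c([C:5](Cc2ccccc2)=[O:2])n1.[RuH2:1]<-1<-2(<-[C-]#[O+])<-[P](C(C)C)(CC[NH:4]2CC[P]1(C(C)C)C(C)C)C(C)C>>CSc1nc(N)c(C)c([C@@H:5](Cc2ccccc2)[O-:2])n1.[RuH+:1]<-1<-2(<-[C-]#[O+])<-[P](C(C)C)(CC[NH:4]2CC[P]1(C(C)C)C(C)C)C(C)C`. As the drawing has it, C5-H1 forms, and Ru1-H1 breaks. What happens here is a hydride transfer from ruthenium to a carbonyl carbon, which gives an ion pair. The two drawn molecules form one complex at the start. A neural network potential named OrbMol v2 yielded both energies and geometries. The ligands of Ru1 at the start include carbon monoxide and an amine pincer with two diisopropylphosphino arms. Ru1 also carries a second hydride, and N4 is the amine nitrogen of the pincer. C5 is the carbonyl carbon, with O2 as its oxygen, and it is bonded to a benzyl group and to an aromatic ring that holds two nitrogens and bears amino, methyl and methylthio groups.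

The forecaster had the drawing, the kind of step, the method and a note on the starting form, and no number. The forecaster reasoned that the two hydrides, set opposite each other on the metal, each weakened the other's bond, which left H1 hydridic and easy to release. It judged that the carbon monoxide withdrew some density, but that the electron-rich phosphine arms and the amine more than made up for this. It took C5 to be activated by the electron-poor ring, whose amino and thioether groups it expected to donate only modestly, and it gave the benzyl side some bulk but little electronic effect. It saw charge separation in the gas phase as the main difficulty, and it reasoned that a hydrogen bond from N4-H4 to O2 offset this as the alkoxide developed. It therefore expected a modest barrier from a hydrogen-bonded starting complex, and it judged the product slightly uphill, as the ion pair stayed uncompensated until oxygen reached the metal. It placed the saddle point near the middle of the step, or slightly early given the strong hydride donor, with C5-H1 still long.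

The calculation takes these points in turn, beginning with the moving hydrogen. C5-H1 is 1.63 Å in the transition structure, and at the transition state Ru1-H1 comes to 1.79 Å. The angle Ru1-H1-C5 measures 142° at the saddle point. On C5-H1 in the transition state the forecaster gave 1.55 Å, which is 0.08 Å too short. For Ru1-H1 at the transition state the forecast was 1.88 Å, 0.09 Å too long. The carbonyl group and the pincer amine come next. O2···H4 measures 1.97 Å in the transition structure, and N4-H4 stands at 1.03 Å at the saddle. The angle N4-H4-O2 is 147° at the transition state, and O2-C5 is 1.25 Å at the transition state. The pincer stays on the metal throughout: Ru1-N4 is 2.18 Å at the saddle point. H4 stays on N4, and at the end it holds O2 in an ion pair, and its own move was not followed. In the drawing of the end, C5 is a stereocentre bearing the former H1, O2, the benzyl group and the aromatic ring, with the negative charge on O2 and the positive charge on Ru1. At the end H1 still bridges to Ru1, a contact that is not drawn. No bond lengths are given for the start and the end, as too few were checked.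

OrbMol v2 aims to copy ωB97M-V/def2-TZVPD, and a small network taught at this level on like steps corrected the electronic energies. The energies complete the answer. Barriers count from the first minimum, as gas-phase electronic energy. This step has an 8.1 kcal/mol barrier. The start is one located arrangement of the partners, in one conformer, which need not be the lowest. The forecast of 9.0 kcal/mol for the barrier was 0.9 kcal/mol too high. The second minimum sits 1.4 kcal/mol above the first, and the ion pair faces a return barrier of 6.7 kcal/mol. For the end minus the start the forecast stood at 3.0 kcal/mol, 1.6 kcal/mol too high. Zero-point energy is left out of the electronic energies, while a hydrogen moves in this step.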